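Let us begin with what the forecaster had on the board and what it lacked. It could see the two structures, the bonds that change, the level and the medium. It could see no energy, no length and no charge from the calculation. We write the step up for ourselves: `Cl[C:2]([CH:1]=[CH2:4])=[CH2:7].CC/[CH:9]=[N:5]/C>>CC[C@@H:9]1[CH2:7][C:2](Cl)=[CH:1][CH2:4][N:5]1C`. As drawn, from left to right, this step is a hetero-Diels-Alder reaction of a diene with a heterodienophile. Partner A is `[CH2:4]=[CH:1][C:2](=[CH2:7])Cl`, which bears C1, C2, C4 and C7, and partner B is `CC/[CH:9]=[N:5]/C`, which bears N5 and C9.

Let us read the drawing slowly. C2 bears the chlorine and is bonded to C1 and C7, and C4 and C7 are the two methylene ends of partner A. In partner B, C9 carries the ethyl group and N5 carries the methyl group. Two bonds form, C7-C9 and C4-N5, and they close a ring of six atoms. We can follow that ring round the product: N5, C9, C7, C2, C1, C4 and back to N5. C2-C1 rises to a double bond, while C7-C2, C1-C4 and C9-N5 each drop to a single bond. The chlorine stays on C2, the ethyl group stays on C9 and the methyl group stays on N5.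

Now the forecaster's reasoning. The forecaster judged partner B a weak partner, with nothing on it to activate the carbon-nitrogen double bond. The forecaster thought the chlorine on C2 would do little for the reactivity of partner A. The forecaster reasoned that two neutral partners meeting in the gas phase should pay dearly in free energy. From that price the forecaster inferred a figure for the barrier.

The forecaster reasoned that C9 should be the electrophilic end of the carbon-nitrogen double bond. The forecaster thought the donor character of the diene should lie mainly at C7, beside the chlorine-bearing C2. The forecaster concluded that C7-C9 should be the more advanced bond and that C4-N5 should trail. The forecaster expected the shorter distance at the saddle point for C7-C9 and the longer one for C4-N5. The forecaster pictured both bonds partly formed at the saddle point. The forecaster concluded that the transition state should be central, neither clearly early nor late.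

Now to the calculation. The path runs in one stage. The reacting atoms form a ring of six atoms on this endo path.

Before any height goes on the board, we fix what an energy means here: unless something else is named, an energy here is a free energy (low modes after Grimme, 1 atm) at PBE0-D3(BJ)/def2-TZVP on geometries from B3LYP-D3(BJ)/def2-SVP in the gas phase and a barrier is counted from the separated molecules. We start with a barrier of 19.5 kcal/mol in electronic energy above the separated molecules at B3LYP-D3(BJ)/def2-SVP in the gas phase. Next come free energies, with several functionals side by side. On the geometries optimised at B3LYP-D3(BJ)/def2-SVP, the saddle point's and those of the minima on both sides, the barrier in free energy (low modes after Grimme, 1 atm) above the separated molecules in the gas phase comes to 35.4 kcal/mol at B3LYP-D3(BJ)/def2-SVP, 38.4 kcal/mol at M06-2X/6-311+G(d,p), 40.4 kcal/mol at M06-2X/def2-TZVP, 41.3 kcal/mol at ωB97M-V/def2-TZVP and 36.1 kcal/mol at PBE0-D3(BJ)/def2-TZVP. The blind forecast of 36.0 kcal/mol for the barrier in free energy (low modes after Grimme, 1 atm) above the separated molecules at PBE0-D3(BJ)/def2-TZVP//B3LYP-D3(BJ)/def2-SVP in the gas phase was 0.1 kcal/mol too low, which counts as a hit.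

Does the medium move this climb? We try two media, each with one continuum model. At B3LYP-D3(BJ)/def2-SVP, in electronic energy, a conductor-like polarizable continuum model of acetonitrile in place of the gas phase raises the barrier, counted from the separated molecules, by 1.1 kcal/mol. At B3LYP-D3(BJ)/def2-SVP, in electronic energy, the SMD (solvation model based on density) continuum model of toluene in place of the gas phase moves the barrier, counted from the separated molecules, by 0.3 kcal/mol: the two values count as about the same. Beyond the saddle point lies the product, with a reaction energy of -16.7 kcal/mol in free energy (low modes after Grimme, 1 atm) between the separate, relaxed molecules of the two sides at PBE0-D3(BJ)/def2-TZVP//B3LYP-D3(BJ)/def2-SVP in the gas phase.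

Next the lengths, one new bond at a time. The optimised structure has C7-C9 measuring 2.24 Å at the transition state. The forecast of 2.15 Å for C7-C9 was 0.09 Å too short, which counts as a hit. Over at the nitrogen end, the saddle point has C4-N5 measuring 2.03 Å. The forecast of 2.35 Å for C4-N5 was 0.32 Å too long. In the finished ring we read C7-C9 measuring 1.55 Å at the product end of the path and C4-N5 measuring 1.46 Å.

What does each partner pay to reach that shape? The electronic distortion energy of partner B at B3LYP-D3(BJ)/def2-SVP in the gas phase, 10.6 kcal/mol, is smaller than that of partner A, 25.9 kcal/mol. Against those costs stands an electronic interaction energy of -16.9 kcal/mol between the two distorted partners at the transition state at B3LYP-D3(BJ)/def2-SVP in the gas phase. The orbitals offer two pairings to compare, so we write down the frontier levels. Partner A has the HOMO of partner A at -6.7 eV at B3LYP-D3(BJ)/def2-SVP and the LUMO of partner A at -1.3 eV at B3LYP-D3(BJ)/def2-SVP. Partner B has the HOMO of partner B at -6.7 eV at B3LYP-D3(BJ)/def2-SVP and the LUMO of partner B at 0.0 eV at B3LYP-D3(BJ)/def2-SVP. Across the two partners, the gap from the HOMO of partner A to the LUMO of partner B at B3LYP-D3(BJ)/def2-SVP, 6.8 eV, is larger than the gap from the HOMO of partner B to the LUMO of partner A at B3LYP-D3(BJ)/def2-SVP, 5.4 eV.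

The remaining question on the board concerns where the saddle point stands on the path. Bond orders are Wiberg bond orders in the IAO basis and charges are IAO charges, at B3LYP-D3(BJ)/def2-SVP. The forming bonds show a bond order of 0.35 for C7-C9 at the transition state and a bond order of 0.44 for C4-N5. Within the diene we read a bond order of 1.37 for C2-C1, a bond order of 1.46 for C7-C2 and a bond order of 1.44 for C1-C4. The imine unit of partner B shows a bond order of 1.51 for C9-N5. C7-C9 has made 36% of its change in bond order, and C4-N5 has made 43% of its change in bond order. The forecast that C7-C9 would be the shorter and more advanced bond does not hold: C4-N5 leads. On average the two forming bonds stand at 40% of their change in bond order. In the same structure we find a synchronicity of 0.91 at the transition state. The blind forecast that the transition state would be central does not hold: the saddle point is early.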